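Look with me at the two molecules as they are drawn. The first, `N#C[C:6]#[N+:5][O-:9]`, is a chain in which C6 carries a cyano group on one side and a triple bond to N5 on the other; N5 has a formal positive charge and its neighbour O9 a formal negative one. The second, `COC(=O)[C:8](NC(C)=O)=[CH2:3]`, is an alkene. What sits on its two carbons? C3 is a plain methylene end, while C8 bears both a methyl ester group and an acetamido group.

Now read the product, `COC(=O)[C@@:8]1(NC(C)=O)[O:9][N:5]=[C:6](C#N)[CH2:3]1`. C6-C3 forms and O9-C8 forms. The drawn triple bond C6-N5 drops to a double bond, and the drawn double bond C3-C8 drops to a single bond. You can see that C8 ends up with four different neighbours, among them the ring oxygen O9. At the saddle point the reacting atoms form a ring of five atoms, and the ester carbonyl group there is s-trans to the reacting double bond C3-C8.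

Before you take in any energy, fix the convention: the level is B3LYP-D3(BJ)/def2-SVP in the gas phase and the energies are given in electronic energy, unless something else is named; a barrier is counted from the separated molecules. The saddle point and the minima on both sides of it were optimised at that level, and every other level is a single point on those geometries.

How high is the barrier of this step? And how far does the number differ when you ask another level about these same structures? Here is what you get: on the geometries optimised at B3LYP-D3(BJ)/def2-SVP, the saddle point's and those of the minima on both sides, the barrier in electronic energy above the separated molecules in the gas phase comes to 4.0 kcal/mol at B3LYP-D3(BJ)/def2-SVP, 4.7 kcal/mol at PBE0-D3(BJ)/def2-SVP and 10.3 kcal/mol at ωB97X-D/def2-TZVP.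

What about the energy of the whole step? At the geometry's own level the calculation finds a -38.4 kcal/mol reaction energy in electronic energy between the separate, relaxed molecules of the two sides at B3LYP-D3(BJ)/def2-SVP in the gas phase. The second level yields a -45.1 kcal/mol reaction energy in electronic energy between the separate, relaxed molecules of the two sides at PBE0-D3(BJ)/def2-SVP//B3LYP-D3(BJ)/def2-SVP in the gas phase. From the third level comes a -43.5 kcal/mol reaction energy in electronic energy between the separate, relaxed molecules of the two sides at ωB97X-D/def2-TZVP//B3LYP-D3(BJ)/def2-SVP in the gas phase.

Now you can turn to the shifts of the barrier against the geometry's own level, in the same order. For the second level, in electronic energy in the gas phase, the change from B3LYP-D3(BJ)/def2-SVP to PBE0-D3(BJ)/def2-SVP//B3LYP-D3(BJ)/def2-SVP moves the barrier, counted from the separated molecules, by 0.7 kcal/mol, which counts as about the same. For the third level, in electronic energy in the gas phase, the change from B3LYP-D3(BJ)/def2-SVP to ωB97X-D/def2-TZVP//B3LYP-D3(BJ)/def2-SVP raises the barrier, counted from the separated molecules, by 6.3 kcal/mol.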